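`C(/C)(CC(C=C(C)C)=O)=C/[C@@H](OC(=O)C)[C@@H]1COC(=O)[C:4]1=[CH2:7].C1[CH:6]CCCC1`

A: C7 is a bare methylene carbon, doubly bonded to C4. C4 carries the carbonyl group of the ring ester, and its other ring neighbour holds the acetate-bearing side chain. C6 is the radical carbon of the cyclohexyl radical. The step as drawn: `C(/C)(CC(C=C(C)C)=O)=C/[C@@H](OC(=O)C)[C@@H]1COC(=O)[C:4]1=[CH2:7].C1[CH:6]CCCC1>>C1OC([C:4]([C@@H]1[C@H](OC(C)=O)/C=C(/CC(C=C(C)C)=O)C)[CH2:7][CH:6]1CCCCC1)=O`.

B: Which bonds change?

A: C7-C6 forms, and C7-C4 becomes a single bond. What happens here is an attack of a carbon radical at the methylene carbon of an alkene that bears a carbonyl group.

B: What would one expect from the structures alone?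

A: The forecaster reasoned that the nucleophilic radical and the conjugated ester would be well matched in polarity, and that the unsubstituted C7 would be an open target. It reasoned that counting from the bound pair would add back their weak binding, and that stiffening intermolecular modes would cost some entropy. The forecaster inferred that a clearly exothermic step would have an early transition state, with C7-C6 long beyond a normal single bond.

B: What does the saddle point look like?

A: The computation returns C7-C6 of length 2.35 Å at the transition state, beside C7-C4 of length 1.35 Å at the saddle. The forecast of 2.31 Å for C7-C6 came out 0.04 Å too short.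

B: And the structures on either side?

A: The two minima give C7-C4 of length 1.32 Å in the path's first minimum, then C7-C4 measuring 1.48 Å at the product end and C7-C6 measuring 1.56 Å at the product end.

B: How high does the barrier lie?

A: For the energies, barriers start from the two partners' complex, in gas-phase free energy (low modes after Grimme, 298 K, 1 atm). A neural network potential named OrbMol v2 supplied coordinates and energies. The computation yields a 4.5 kcal/mol barrier. The blind guess of 7.5 kcal/mol for the barrier proved 3.0 kcal/mol too high. One conformer and arrangement of the partners was followed, and a lower one is not ruled out.

B: And the energy of the whole step?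

A: The step comes with a -21.5 kcal/mol reaction energy, between the two end minima. The potential approximates ωB97M-V in def2-TZVPD.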